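Study notes, one pair, one change. Two drawings to start from: `[CH2:6]=[CH:5][CH:9]=[CH2:3].FC[CH:1]=[O:8]>>FC[C@@H:1]1[CH2:6][CH:5]=[CH:9][CH2:3][O:8]1` for the hydrogen member and `CS/[CH:3]=[CH:9]/[CH:5]=[CH2:6].FC[CH:1]=[O:8]>>CS[C@H:3]1[CH:9]=[CH:5][CH2:6][C@H:1](CF)[O:8]1` for the methylthio member. In both, C1 is the aldehyde carbon and carries the fluoromethyl group, and O8 is its oxygen. The four-carbon chain ends in C6, a methylene end in both drawings, and in C3. Two bonds form, C6-C1 and C3-O8, and a six-membered ring closes. C5-C9 rises to a double bond, and C3-C9, C5-C6 and C1-O8 drop to single bonds. The one difference sits on C3: a hydrogen in one drawing, a methylthio group in the other. That places the group directly on an atom that gains a bond, with C6 at the opposite end of the chain.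

Open questions. What does this group do to the barrier? What happens at C3-O8, the bond on the changed atom, and what happens at C6-C1? Where does each step end?

Energies now. What follows is electronic energy at ωB97M-V/def2-TZVP on geometries from B3LYP-D3(BJ)/def2-SVP in the gas phase, with each barrier counted from the separated molecules, wherever nothing else is named. The members are compared by their exo transition states, and the endo ones are left out. Going from the hydrogen member to the methylthio member lowers the barrier in electronic energy above the separated molecules at ωB97M-V/def2-TZVP//B3LYP-D3(BJ)/def2-SVP in the gas phase by 5.4 kcal/mol, from 24.0 kcal/mol to 18.6 kcal/mol.

On to the two saddle points, one bond at a time. The group stands on C3. The bond to ask about next is C3-O8. How long is it in each member? C3-O8 at the transition state of the hydrogen member, 2.06 Å, is shorter than that bond at the transition state of the methylthio member, 2.26 Å. Then C6-C1, at the opposite end of the chain: how long is that one? C6-C1 at the transition state of the hydrogen member, 2.05 Å, is longer than that bond at the transition state of the methylthio member, 1.92 Å.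

Now for bond orders: the bond orders are of Wiberg's kind, in the IAO basis, at B3LYP-D3(BJ)/def2-SVP. How far have the two new bonds come on average? The mean share of their change in bond order that the two forming bonds have made at the transition state of the hydrogen member, 40%, and that at the transition state of the methylthio member, 38%, are about the same. Which of the two has come further in the methylthio member? At the transition state of the methylthio member, C6-C1 is further along than C3-O8. And how evenly do they change? The synchronicity at the transition state of the methylthio member, 0.60, is smaller than that at the transition state of the hydrogen member, 0.86. Where does each saddle point stand on the path? The transition state of the hydrogen member is central, and the transition state of the methylthio member is early.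

Where do the two steps end? The reaction energy in electronic energy between the separate, relaxed molecules of the two sides at ωB97M-V/def2-TZVP//B3LYP-D3(BJ)/def2-SVP in the gas phase for the methylthio member, -32.3 kcal/mol, is lower than that for the hydrogen member, -29.8 kcal/mol. Back to the two barriers for a moment: the barrier in electronic energy above the separated molecules at B3LYP-D3(BJ)/def2-SVP in the gas phase for the hydrogen member, 18.1 kcal/mol, is higher than that for the methylthio member, 13.3 kcal/mol.

And the C3-O8 distance at the transition state, how does it sit beside the barrier?

In this pair the lower barrier in electronic energy above the separated molecules at ωB97M-V/def2-TZVP//B3LYP-D3(BJ)/def2-SVP in the gas phase goes with the longer C3-O8 distance at the transition state.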